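`[H]/N=[C:3](\[N:9](C)O)[NH:8][CH2:2]C`

Question: what does replacing one hydrogen on the migrating carbon C2 by a methyl group do to the barrier of this fragmentation, and what differs at the two transition states?

Read the structures as drawn. In the methyl member the reactant is `[H]/N=[C:3](\[N:9](C)O)[NH:8][CH2:2]C`, and the whole step is `[H]/N=[C:3](\[N:9](C)O)[NH:8][CH2:2]C>>C[N:9](O)[CH2:2]C.N=[C:3]=[NH:8]`. C3 carries an imine nitrogen and two amino nitrogens, N8 and N9. N8 bears one hydrogen and the alkyl carbon C2. N9 bears a methyl group and a hydroxyl group. Between reactant and products C2-N9 forms, C2-N8 breaks and N9-C3 breaks. At the transition state the reacting atoms C2, N8, C3 and N9 make a ring of four atoms. In the hydrogen member, `[H]/N=[C:3](/[NH:8][CH3:2])[N:9](C)O`, C2 is a methyl carbon with three hydrogens. In the methyl member C2 is the methylene carbon of an ethyl group. The changed group therefore sits directly on an atom that gains one bond and gives up another.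

The forecaster reasoned that two effects would oppose each other. It thought that C2 would take on some positive character between the two nitrogens, and that a methyl group on C2 could donate electron density to it. Against this the forecaster argued that C2 would have to sit close to both nitrogens and to the groups on N9, and that the extra methyl group would find little room there. The forecaster judged that this second effect would outweigh the first. It also thought that the ethyl reactant would be somewhat stabilised by the same donation, which would add to its barrier. The forecaster expected the hydrogen member to have the lower barrier, and it expected the gap to be small.

For what comes next, energies are given in electronic energy at B3LYP-D3/TZVP in the gas phase, unless something else is named, and a barrier is counted from the reactant as the data set optimised it on its own. The energies are the RGD1 data set's own, at B3LYP-D3/TZVP; the set assigned each saddle point to its reaction with a trained classifier and reports no path followed from any of them at a DFT level; bond orders and charges are ours, at B3LYP-D3(BJ)/def2-SVP on the data set's geometries. On which member it is: the blind forecast that the hydrogen member would have the lower barrier does not hold: the barrier in electronic energy at B3LYP-D3/TZVP in the gas phase (above the reactant as the data set optimised it on its own) for the hydrogen member, 81.6 kcal/mol, is higher than that for the methyl member, 79.1 kcal/mol. As to the size, the blind forecast of 1.5 kcal/mol for the gap by which the hydrogen member would lie below the other, both barriers taken in electronic energy at B3LYP-D3/TZVP in the gas phase (above the reactant as the data set optimised it on its own), came out 4.0 kcal/mol too large. From one member to the other, the barrier in electronic energy at B3LYP-D3/TZVP in the gas phase (above the reactant as the data set optimised it on its own) of the methyl member lies 2.5 kcal/mol below that of the hydrogen member.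

Now the two transition states, bond by bond. The changed group stands on C2. The bond to ask about next is C2-N8, the one that breaks there. The optimised geometries say that C2-N8 at the transition state of the hydrogen member, 2.17 Å, is shorter than that bond at the transition state of the methyl member, 2.25 Å. For the bond that forms at the same carbon, C2-N9 at the transition state of the methyl member, 2.20 Å, is longer than that bond at the transition state of the hydrogen member, 2.09 Å. Within each member, C2-N9 at the transition state of the methyl member, 2.20 Å, is shorter than C2-N8, 2.25 Å, and C2-N9 at the transition state of the hydrogen member, 2.09 Å, is shorter than C2-N8, 2.17 Å.

How far has each bond changed? Here by bond order is meant the Wiberg bond order in the IAO basis, at B3LYP-D3(BJ)/def2-SVP on the data set's geometries. In the calculation, at the transition state of the methyl member, C2-N8 is further along than C2-N9, and at the transition state of the methyl member, N9-C3 is less advanced than C2-N8. For the other substrate, at the transition state of the hydrogen member, C2-N9 is less advanced than C2-N8, and C2-N8 is further along than N9-C3 at the transition state of the hydrogen member. On how evenly the bonds change, the synchronicity at the transition state of the hydrogen member, 0.79, is larger than that at the transition state of the methyl member, 0.70. Beyond that, the two members are about the same in the N9-C3 distance and the mean share of their change in bond order that the three forming and breaking bonds have made, all at the transition state. On the product side, the reaction energy in electronic energy at B3LYP-D3/TZVP in the gas phase (between the molecules of the two sides, each as the data set optimised it on its own) for the hydrogen member, 17.8 kcal/mol, and that for the methyl member, 17.4 kcal/mol, are about the same.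

Which distance at the transition state goes with the barrier in this pair? In this pair the lower barrier in electronic energy at B3LYP-D3/TZVP in the gas phase goes with the longer C2-N9 distance at the transition state.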